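Bonds to make and break in `C[N:1]([SiH3:4])[C:2](c1cccc(F)c1)=[O:5]>>C/[N:1]=[C:2](\c1cccc(F)c1)[O:5][SiH3:4]`: Si4-O5 forms and Si4-N1 breaks. Two other bonds stay in place and change order: N1-C2 rises to a double bond and C2-O5 drops to a single bond.

As drawn, from left to right, this step is a 1,3-shift of a silyl group from nitrogen to oxygen.

Note to self, left side, atom by atom. The reactant is one neutral molecule, an amide with a silyl group on its nitrogen. N1 carries three groups: a methyl group, the silyl group through Si4, and C2. C2 is the amide carbon, with a double bond to O5, a single bond to N1 and a single bond to a benzene ring. That ring is six-membered and has one fluorine on it, meta to the ring carbon bonded to C2. Both ring carbons ortho to that position carry hydrogen. Si4 carries three hydrogens, and N1 is its one other neighbour. O5 has C2 as its one neighbour.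

Right side. The product is also one neutral molecule, with the same atoms in a new arrangement, a silyl imidate. N1 now has two neighbours, the methyl carbon and C2, and the bond to C2 is drawn double. O5 has two neighbours, C2 and Si4, each through a single bond. Si4 still carries its three hydrogens, and C2 still carries the fluorinated ring.

What sits at the reacting atoms, then: hydrogens on Si4, a methyl group on N1, the fluorinated benzene ring on C2, and nothing beyond C2 and Si4 on O5. The fluorine is bonded to none of the reacting atoms. The chain O5, C2, N1 stays connected on both sides of the arrow, and Si4 sits on one end of that chain in the reactant and on the other end in the product. No formal charge appears in either structure. The methyl group and the ring keep their places throughout, and no bond to either of them is on the list of bonds that change.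

A bond's progress is the share made of its change in Wiberg bond order from end to end of the path; the energies, electronic, in the gas phase, at B3LYP-D3(BJ)/def2-SVP, count from the minimum at the reactant end of the path.

The step has a barrier of 11.8 kcal/mol and a reaction energy of +4.6 kcal/mol.

At the saddle point Si4-O5 measures 1.92 Å (bond order 0.46) and Si4-N1 measures 2.01 Å (bond order 0.47).

There the two forming and breaking bonds have come 53% of their way on the mean; in its class, 120 steps computed alike, the median is 51% and eight of ten lie between 48% and 55%: this step lies inside that span.

Of these steps the half with a reaction energy of +4.6 kcal/mol or under has its saddle points at a median of 49%, the other half at 52%: 3 points apart, the less uphill half the less far along, but step by step the tie is weak (a correlation of +0.49 between reaction energy and progress; under +0.50): in this class the two halves do not part clearly; this step is of the less uphill half.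

Three classes computed alike, in the order of their median reaction energies, each with that median and with the median of how far the bonds have come at its saddle points: a 1,3-dipolar cycloaddition of a nitrile sulfide to an alkyne, 384 steps: -75.1 kcal/mol, 18%; a 1,3-dipolar cycloaddition of a nitrone to an alkene, 399 steps: -20.2 kcal/mol, 39%; this step's class, 120 steps: +4.6 kcal/mol, 51%.

In this step's class the bonds have come within 4 points of the class's median in eight of ten or more of the steps: so much to allow for on a next step of the class.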